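The ring of atoms in which the bonds change takes shape in this reaction: `Cl[C:9]#[N+:5][N-:6]c1ccccc1.CS(=O)(=O)[C:7]#[N:2]>>CS(=O)(=O)[c:7]1[n:6](-c2ccccc2)[n:5][c:9](Cl)[n:2]1`. At the saddle point the reacting atoms C9, N5, N6, C7 and N2 form a ring of five atoms. The reactants are the nitrile imine `Cl[C:9]#[N+:5][N-:6]c1ccccc1` and the nitrile `CS(=O)(=O)[C:7]#[N:2]`, and the product is `CS(=O)(=O)[c:7]1[n:2][c:9](Cl)[n:5][n:6]1-c1ccccc1`. The step drawn here, read from left to right, is a 1,3-dipolar cycloaddition of a nitrile imine to a nitrile. In the nitrile imine, three of the reacting atoms stand in a chain: C9, N5 and N6. C9 is joined to N5 by a triple bond as drawn, and N5, with a formal positive charge, is joined by a single bond to N6, which has a formal negative charge. The two charges cancel, and the molecule is neutral overall. The other two reacting atoms come from the nitrile, where C7 and N2 are joined by a triple bond. Two bonds form between the two molecules. C9-N2 is a new bond, joining the carbon end of the chain to the nitrogen of the nitrile. N6-C7 is the other new bond, joining the nitrogen end of the chain to the carbon of the nitrile. No bond breaks. C9-N5 and N2-C7, each triple as drawn in its reactant, are double bonds of the ring when the product is written with localised bonds. N5-N6 is drawn as a single bond on both sides of the arrow, and the product carries no formal charges. Three of the reacting atoms bear a group. C9 bears a chlorine atom, which stays on it in the product. N6 bears a phenyl group, attached through one carbon of its six-membered ring. C7 bears a methylsulfonyl group, attached through sulfur, and that sulfur also carries two doubly bonded oxygen atoms and a methyl group. N5 and N2 bear no group. The new N6-C7 bond joins the two atoms that carry the phenyl and the methylsulfonyl group, and these groups stand on neighbouring ring atoms in the product. C9, with its chlorine, is bonded to N5 and N2 in the product. N2 lies between C9 and C7, and N5 lies between C9 and N6. The product is a neutral triazole with three ring nitrogen atoms, N2, N5 and N6, and two ring carbon atoms, C7 and C9. A bond's progress is the share made of its change in Wiberg bond order from end to end of the path; the energies, electronic, in the gas phase, at B3LYP-D3(BJ)/def2-SVP, count from the complex of the two partners. 4.1 kcal/mol is the barrier, -85.6 kcal/mol the reaction energy. The saddle point has C9-N2 at 2.33 Å (bond order 0.18) and N6-C7 at 2.24 Å (bond order 0.21). The 47 steps of its class, computed alike, have a median of 17% for how far the two forming bonds have come at the saddle point, and eight of ten lie between 15% and 18%; here it is 14% on the mean: this step lies at the lower edge of that span, within a point of its end. These steps split at their median reaction energy, -78.0 kcal/mol: the more downhill half has its saddle points at a median of 17%, the other half at 17%: within a point of each other: in this class the two halves do not part; this step is of the more downhill half. Its class beside two others computed alike, in the order of their median reaction energies; each gives that median and the median of how far the bonds have come at the saddle points: this step's own class, 47 steps: -78.0 kcal/mol, 17%; 153 steps of the kind a hetero-Diels-Alder reaction of a heterodiene with an alkene: -28.7 kcal/mol, 36%; 385 steps of the kind an azide-tetrazole ring closure: +0.9 kcal/mol, 36%. Within 2 points of the median of this step's class: there lie eight of ten or more of its steps, and so much a next step of the class has to allow for. At the more reliable ωB97M-V/def2-TZVP the median reaction energy for the azide-tetrazole ring closure would be about -5 kcal/mol in place of +0.9 kcal/mol, so over half of the steps counted for it are downhill, not uphill.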